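The task is to follow the reaction of `C=[N+]=[N-]` with `O=[N+]([O-])c1ccc(C(=S)c2ccccc2)cc1` along its path, from the reactant end to the product end, and to state how high its barrier is and where its transition state lies.

The answer opens with the reaction as drawn: `[CH2:1]=[N+:2]=[N-:5].O=[N+]([O-])c1ccc([C:3](c2ccccc2)=[S:6])cc1>>O=[N+]([O-])c1ccc([C@@:3]2(c3ccccc3)[N:5]=[N:2][CH2:1][S:6]2)cc1`. The step drawn here, read from left to right, is a 1,3-dipolar cycloaddition of a diazo compound to a thiocarbonyl group. The other way round in which these two partners could join is not computed here, so this calculation says nothing on which way round is preferred.

At the reactant end of the path the two partners stand as drawn on the left of the arrow. In the diazo compound three atoms form a chain: C1 is a methylene end with a double bond to N2, N2 bears the formal positive charge, and N5, the terminal atom, bears the formal negative charge. In the thiocarbonyl partner, C3 has a double bond to S6 and carries two rings, a phenyl ring and a second benzene ring with a nitro group.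

Comparing the two sides of the arrow gives the bookkeeping. Two bonds form, C1-S6 and N5-C3. C1-N2 drops to a single bond, and S6-C3 drops to a single bond. The chain adds across the carbon-sulfur double bond: its carbon end joins the sulfur atom and its nitrogen end joins the carbon atom. The product as drawn holds a five-membered ring of two nitrogen atoms, two carbon atoms and a sulfur atom, and both rings of the thiocarbonyl partner stay on the carbon that was doubly bonded to sulfur.

Two conventions apply from here on. What follows is electronic energy at B3LYP-D3(BJ)/def2-SVP in the gas phase wherever nothing else is named, with each barrier counted from the complex of the two partners. Bond orders are Wiberg bond orders in the IAO basis and charges are IAO charges.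

The atom pairs to look at along the path are C1 with S6 and N5 with C3. For these pairs, 26% into the stretch of the path in which the bonds change, the electronic energy at B3LYP-D3(BJ)/def2-SVP in the gas phase stands at 5.3 kcal/mol above the complex of the two partners; C1-S6 is 2.55 Å long (bond order 0.21), N5-C3 is 2.55 Å long (0.13).

Where does the transition state lie? The transition state lies at 42% of the stretch of the path in which the bonds change.

How long are C1-S6 and N5-C3 at that point? 42% into the stretch of the path in which the bonds change, the electronic energy at B3LYP-D3(BJ)/def2-SVP in the gas phase stands at 7.2 kcal/mol above the complex of the two partners; C1-S6 is 2.34 Å long (bond order 0.41), N5-C3 is 2.39 Å long (0.24).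

How high is the barrier? The calculation gives a barrier in electronic energy above the complex of the two partners at B3LYP-D3(BJ)/def2-SVP in the gas phase that comes to 7.2 kcal/mol. Beside it stands a barrier in electronic energy above the complex of the two partners at ωB97M-V/def2-TZVP//B3LYP-D3(BJ)/def2-SVP in the gas phase that comes to 8.0 kcal/mol.

How far have the two forming bonds come at the transition state? The two forming bonds have made 32% of their change in bond order at the transition state, on average: by that measure (under 40% early, over 60% late) it is early; where it lies on the way, in per cent of the stretch, is another measure. The path has a single stage.

Then look again at C1-S6 and N5-C3, the two bonds of the new ring. 98% into the stretch of the path in which the bonds change, the electronic energy at B3LYP-D3(BJ)/def2-SVP in the gas phase stands at 12.7 kcal/mol below the complex of the two partners; C1-S6 is 1.85 Å long (bond order 0.95), N5-C3 is 1.62 Å long (0.86). The point at 98% of that stretch is not the path's end: its energy stands 4.4 kcal/mol above the minimum at the product end of the path. The step has a -17.1 kcal/mol reaction energy in electronic energy between the minima at the two ends of the path at B3LYP-D3(BJ)/def2-SVP in the gas phase. With the geometries unchanged, a better level, ωB97M-V/def2-TZVP, gives this step a reaction energy of -26.8 kcal/mol.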